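Look at this step: `[Pd:3]([C@H:2](C(=O)OC)[CH2:5]c1c2nc(S)n(c2ccc1Cl)COC(CO)CO)([Br:6])<-[P:1](C)(C)C>>[PdH:3]<-1(<-[P:1](C)(C)C)([Br:6])<-[CH:2](C(=O)OC)=[CH:5]1c1c2nc(S)n(COC(CO)CO)c2ccc1Cl`. How high is the climb? Start at the far end of the first structure, at the chain ending in alcohol groups. Through an ether oxygen and a methylene it reaches a nitrogen of a benzimidazole, which also carries a thiol and, on its benzene ring, a chlorine beside the carbon bonded to C5. C5 bears H5 and is bonded to C2, and C2 carries a methyl ester and is bonded to Pd3. The step is the loss of a beta hydrogen from a palladium alkyl to the metal. As drawn, Pd3-H5 forms, and C5-H5 breaks; C5 joins Pd3 as part of the bound alkene. A neural network potential named OrbMol v2 provided both geometries and energies. An arrow marks a ligand atom that lends electrons to the metal, and arrows from neighbouring carbons stand together for one side-on hold. The ligands of Pd3 at the start include trimethylphosphine and bromide. It is not drawn, but at the start H5 and C5 are already held by Pd3, an agostic contact. On Pd3, C2 lies opposite P1 at the start and the former H5 opposite Br6 at the end, and no rearranged form was calculated. The bound alkene ends with its two groups on opposite sides of the double bond. This is a single step of the cycle, from a complex treated as formed.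

A forecaster was given the drawing, the kind of step and a note on the starting form, and no number. The forecaster judged that the held C5-H5 contact had already paid for much of the reorganisation, leaving H5 only to slide onto Pd3 while C2 and C5 rotated towards a side-on alkene, and it took that to mean a small barrier. It then pushed the estimate up a little, reasoning that the ester on C2 strengthened the Pd3-C2 bond and made the emerging alkene a poorer donor, and that a neutral centre with bromide donating held the agostic bond weakly. Against that it counted the phosphine weakening the Pd3-C2 bond from the opposite side, and the hydride landing opposite the weakly pulling bromide. It thought the aryl on C5 helped the developing alkene, though the neighbouring chlorine and fused ring twisted it and limited the gain, and it treated the chain with the alcohol groups as a spectator. Reckoning the product uphill, it called for a late saddle, with Pd3-H5 almost finished and C5-H5 stretched well out.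

OrbMol v2 approximates ωB97M-V/def2-TZVPD, and a small network trained at this level on like steps corrected the electronic energies. The electronic energies hold no zero-point energy, while a hydrogen moves in this step. The zero is the starting form, with gas-phase electronic energy. The step has a 4.0 kcal/mol barrier. A single starting conformer underlies the barrier. The guess for the barrier, 6.0 kcal/mol, lay 2.0 kcal/mol too high. End minus start comes to 0.8 kcal/mol, and the two count as level.

Follow the moving hydrogen first. C5-H5 is 1.19 Å at the outset and 1.67 Å at the top. The guess for C5-H5 at the transition state, 1.55 Å, turned out 0.12 Å too short. Pd3-H5 is 1.56 Å at the top and 1.54 Å at the finish. For Pd3-H5 at the saddle point the guess was 1.59 Å, 0.03 Å too long. The angle C5-H5-Pd3 passes from 88° at the top to 71° at the finish. Then take the frame around it. Pd3-C5 moves from 2.28 Å at the outset to 2.24 Å at the top. At the outset Pd3-C2 is 2.04 Å, at the top 2.14 Å, at the finish 2.27 Å. At the outset C2-C5 is 1.49 Å, at the top 1.41 Å, at the finish 1.37 Å. Pd3-Br6 is 2.44 Å at the outset, 2.50 Å at the top and 2.54 Å at the finish. Pd3-P1 passes from 2.33 Å through 2.27 Å at the top to 2.23 Å.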